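A ketene group and a vinyl group end the carbon chain in the reaction `O=[C:6]=[CH:9]/[CH:4]=[C:7](/c1ccc(C(F)(F)F)cc1)[CH:1]=[CH2:2]>>O=[C:6]1[CH2:2][CH:1]=[C:7](c2ccc(C(F)(F)F)cc2)[CH:4]=[CH:9]1`. As drawn, from left to right, this step is a six-electron ring closure of a dienylketene to a cyclohexa-2,4-dienone. C6 is the central carbon of the ketene group: it bears the oxygen atom and no hydrogen, and it has a double bond to C9. C2 is the methylene end of the vinyl group, with a double bond to C1, which bears one hydrogen. C9 bears one hydrogen and is joined by a single bond to C4, which bears one hydrogen and has a double bond to C7. C7 bears no hydrogen; it is joined to C1 and to a phenyl ring, and that ring has a trifluoromethyl group at the position para to its bond to C7. The one bond that forms is C6-C2, and it closes a six-membered carbocycle. C6-C9 drops to a single bond, C4-C7 drops to a single bond and C1-C2 drops to a single bond. C9-C4 rises to a double bond and C7-C1 rises to a double bond. In the product, C6 is the ketone carbon of the ring, bonded to C2 and C9, and C2 is a methylene carbon bonded to C6 and C1. Every barrier here is an electronic energy at B3LYP-D3(BJ)/def2-SVP; the structures are the gas-phase ones throughout, and a solvent model is laid on them in single-point calculations; as its zero a barrier has the minimum at the reactant end of the path. This step's barrier stands at 6.9 kcal/mol in the gas phase and at 6.6 kcal/mol in a conductor-like polarizable continuum model of toluene: the change of medium shifts the barrier by -0.3 kcal/mol. Looking at all 67 counted steps of this class, the same change of medium shifts the barrier by -0.2 kcal/mol in the median, and by -0.3 kcal/mol to -0.1 kcal/mol in eight of ten; this step is one of the counted; it lies at the lower edge of that span. When a further step of the class is taken up, the barrier in the conductor-like model of toluene is estimated as the one in the gas phase less 0.2 kcal/mol, in most cases within 0.1 kcal/mol, the span's greatest distance from the median; the margin is on the shift alone, not on how true the continuum model is. Taking this step as the case, 6.9 kcal/mol less 0.2 kcal/mol is 6.7 kcal/mol; in the conductor-like model of toluene the calculation finds 6.6 kcal/mol, and that leaves 0.1 kcal/mol, inside the margin; without the 0.2 kcal/mol of the rule the gap is 0.3 kcal/mol.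

How often such an estimate holds was counted on some computed cases of the class; for further cases it may hold less often.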